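Student: What happens to the barrier of this four-ring closure when the methyl group on the acid carbon is swapped for an amino group?

Look at the drawings before anything else. The methyl member is `C[C:6](O)=[O:5].C=[C:1]=[CH:7]C>>C=[C:1]1[C@@:6](C)(O)[O:5][C@H:7]1C`, and the amino member is `N[C:6](O)=[O:5].C=[C:1]=[CH:7]C>>C=[C:1]1[C:6](N)(O)[O:5][CH:7]1C`. The allene partner `C=[C:1]=[CH:7]C` is common to the two reactions. Its middle carbon is C1, and C7 is the neighbouring carbon that bears a methyl group and a hydrogen. In the acid partner, C6 is the carbonyl carbon and O5 the carbonyl oxygen; C6 also bears a hydroxyl group and the group that varies. The change therefore sits directly on a reacting atom. Between reactants and product C6-C1 forms and O5-C7 forms, which closes a ring of four atoms, while C7-C1 drops to a single bond and C6-O5 drops to a single bond.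

What would one expect from the drawings alone? The forecaster reasoned that the nitrogen lone pair is conjugated with the carbonyl group, and that this conjugation would be destroyed when C6 takes up its new bond. It expected the cost of that to be paid largely at the transition state. The forecaster argued that the amino group should also make C6 a poorer electrophile toward C1. The methyl group was thought to donate only weakly, so its carbonyl group should stay more reactive.

Now an energy is needed, and a convention comes with it: what follows is electronic energy at B3LYP-D3/TZVP in the gas phase wherever nothing else is named, with each barrier counted from the separate reactants, each as the data set optimised it on its own. The energies are the RGD1 data set's own, at B3LYP-D3/TZVP; the set assigned each saddle point to its reaction with a trained classifier and reports no path followed from any of them at a DFT level; bond orders and charges are ours, at B3LYP-D3(BJ)/def2-SVP on the data set's geometries. On which member comes out below the other: the blind forecast that the methyl member would have the lower barrier holds: the barrier in electronic energy at B3LYP-D3/TZVP in the gas phase (above the separate reactants, each as the data set optimised it on its own) for the amino member, 55.1 kcal/mol, is higher than that for the methyl member, 51.6 kcal/mol. For the difference the calculation gives this much: the barrier in electronic energy at B3LYP-D3/TZVP in the gas phase (above the separate reactants, each as the data set optimised it on its own) of the amino member lies 3.5 kcal/mol above that of the methyl member. On the size of the gap: the blind forecast of 4.0 kcal/mol for the gap by which the methyl member would lie below the other, both barriers taken in electronic energy at B3LYP-D3/TZVP in the gas phase (above the separate reactants, each as the data set optimised it on its own), came out 0.5 kcal/mol too large, which counts as a hit.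

Next, set the two saddle points side by side. The varied group stands on C6. The bond to ask about is the one that C6 makes to C1, and for it the calculation finds that C1-C6 at the transition state of the amino member, 2.03 Å, is longer than C6-C1 at the transition state of the methyl member, 1.71 Å. The other new bond closes the ring at the oxygen, and there O5-C7 at the transition state of the methyl member, 2.34 Å, is longer than C7-O5 at the transition state of the amino member, 1.97 Å. Within the methyl member, at the transition state of the methyl member, O5-C7 is less advanced than C6-C1. As to where each saddle point sits, the transition state of the methyl member is central, and the transition state of the amino member is early. The two product sides differ as well: the reaction energy in electronic energy at B3LYP-D3/TZVP in the gas phase (between the molecules of the two sides, each as the data set optimised it on its own) for the methyl member, -0.2 kcal/mol, is lower than that for the amino member, 4.4 kcal/mol.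

The charges come last, and a word on what they mean: the bond orders are of Wiberg's kind, in the IAO basis and the charges are IAO charges, at B3LYP-D3(BJ)/def2-SVP on the data set's geometries. At the carbon that bears the varied group, the calculation finds that the charge on C6 at the transition state of the amino member, 0.60 e, is more positive than that at the transition state of the methyl member, 0.48 e. At the oxygen, the charge on O5 at the transition state of the amino member, -0.61 e, is more positive than that at the transition state of the methyl member, -0.65 e. On the allene side, the charge on C7 at the transition state of the methyl member, 0.11 e, and that at the transition state of the amino member, 0.10 e, are about the same, whereas at the middle carbon the charge on C1 at the transition state of the amino member, -0.21 e, is more negative than that at the transition state of the methyl member, -0.06 e.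

Which charge goes along with the barrier in this pair?

In this pair the lower barrier in electronic energy at B3LYP-D3/TZVP in the gas phase goes with the less negative charge on C1 at the transition state.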